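`CCC(C)(C)[C@@:7]1([Cl:3])[N:8]=[N:6]1`

C7-N8 and C7-N6 are the two bonds that break in `CCC(C)(C)[C@@:7]1([Cl:3])[N:8]=[N:6]1>>CCC(C)(C)[C:7][Cl:3].[N:8]#[N:6]`, and no bond forms. As drawn, from left to right, this step is a loss of dinitrogen from a diazirine to a carbene.

The reactant holds a ring of three atoms, one carbon and two nitrogens. C7 is the ring carbon. Outside the ring it bears Cl3 and a carbon that carries two methyl groups and an ethyl group. N8 and N6 carry no substituents; the drawing joins them by a double bond in the ring and by a triple bond in `N#N`. C7 ends with two neighbours, Cl3 and the carbon of the alkyl group. Several things are open here. Does the ring open evenly at its two carbon-nitrogen bonds? What happens to the charge on the ring atoms as the nitrogen pair departs? How high is the barrier, and where does the step end?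

Take the ring as it stands. The optimised reactant has a C7-N8 distance of 1.45 Å at the reactant end of the path and a C7-N6 distance of 1.45 Å. How far do these two bonds stretch on the way to the saddle point? Then comes a structure with lengths of 1.77 Å for C7-N8 and 2.08 Å for C7-N6 at the transition state.

Distances are one measure of progress, and bond orders are another. How far has each breaking bond gone by that second measure? Charges are IAO charges and bond orders are Wiberg bond orders in the IAO basis, at B3LYP-D3(BJ)/def2-SVP. The bond order of C7-N6 at the transition state, 0.51, is smaller than that of C7-N8, 0.63. C7-N8 has covered 35% of the way to its product bond order at the transition state, and C7-N6 has covered 48% of the way to its product bond order. The two breaking bonds have made 42% of their change in bond order on average, and the transition state is central. Does the path pass through any intermediate stage? Along the path the bonds change in one stage.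

What of the bonds that remain in the products? For these two, the same structure has N8-N6 with a bond order of 2.40 at the transition state and C7-Cl3 with a bond order of 1.14.

Where does the charge go as the ring opens? The ring carbon is the atom to look at, and the calculation has 0.15 e on C7 at the reactant end of the path and -0.06 e on C7 at the transition state. On the nitrogen side, the structures carry -0.07 e on N8 at the reactant end of the path and 0.01 e on N8 at the transition state. The other ring nitrogen has -0.08 e on N6 at the reactant end of the path and -0.07 e on N6 at the transition state.

That leaves the energy. How high is the climb to this saddle point? The level here is ωB97M-V/def2-TZVP//B3LYP-D3(BJ)/def2-SVP in the gas phase and the kind of energy free energy (low modes after Grimme, 1 M), save where another is named; a barrier is measured from the reactant at its lowest located minimum. The calculation arrives at a barrier above the reactant at its lowest located minimum, in free energy (low modes after Grimme, 1 M) at ωB97M-V/def2-TZVP//B3LYP-D3(BJ)/def2-SVP in the gas phase that comes to 33.5 kcal/mol.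

Where does the step end? The closing point of the path is the carbene `CCC(C)(C)[C]Cl` beside `N#N`, with a -2.1 kcal/mol reaction energy between the separate, relaxed molecules of the two sides, in free energy (low modes after Grimme, 1 M) at ωB97M-V/def2-TZVP//B3LYP-D3(BJ)/def2-SVP in the gas phase.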